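In `C/[CH:7]=[CH:9]\[CH:3]=[O:2]` a methyl group sits on C7, at one end of the chain C7, C9, C3, O2, and O2 is the carbonyl oxygen on C3. In `CCO[CH:1]=[CH2:4]` an ethoxy group sits on C1, and C4 is a methylene end. The step as drawn is `C/[CH:7]=[CH:9]\[CH:3]=[O:2].CCO[CH:1]=[CH2:4]>>CCO[C@H:1]1[O:2][CH:3]=[CH:9][C@H:7](C)[CH2:4]1`.

Which bonds change? Two bonds form, C7-C4 and O2-C1, and the drawn product holds a ring of six atoms, with the methyl group on C7 and the ethoxy group on C1, right beside O2. C3-O2 drops to a single bond, C9-C3 rises to a double bond, C7-C9 drops to a single bond, and C4-C1 drops to a single bond.

The step drawn here, read from left to right, is a hetero-Diels-Alder reaction of a heterodiene with an alkene.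

Where was the saddle point found? It and the minima on both sides were optimised at B3LYP-D3(BJ)/def2-SVP in the gas phase, and every other level is a single point on those geometries. At the saddle point the reacting atoms form a ring of six atoms, and the transition state is endo.

How high is that saddle point, and how far does the number differ from level to level? What follows is electronic energy at B3LYP-D3(BJ)/def2-SVP in the gas phase, with each barrier counted from the separated molecules, wherever nothing else is named.

What does the dispersion term contribute? At B3LYP-D3(BJ)/def2-SVP, in electronic energy, the D3(BJ) dispersion term lowers the barrier, counted from the separated molecules, by 7.7 kcal/mol.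

What happens when the basis set alone is changed? With B3LYP-D3(BJ)/def2-SVP as the reference, B3LYP-D3(BJ)/def2-TZVP//B3LYP-D3(BJ)/def2-SVP gives a barrier, counted from the separated molecules, that is 3.6 kcal/mol higher, in electronic energy in the gas phase.

Which shift comes with a change of both functional and basis set? With B3LYP-D3(BJ)/def2-SVP as the reference, M06-2X/def2-TZVP//B3LYP-D3(BJ)/def2-SVP gives a barrier, counted from the separated molecules, that is 5.4 kcal/mol higher, in electronic energy in the gas phase.

And with a change of functional alone? With B3LYP-D3(BJ)/def2-SVP as the reference, ωB97X-D/def2-SVP//B3LYP-D3(BJ)/def2-SVP gives a barrier, counted from the separated molecules, that is 3.4 kcal/mol higher, in electronic energy in the gas phase.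

And when that new functional is paired with the new basis set? With B3LYP-D3(BJ)/def2-SVP as the reference, ωB97X-D/def2-TZVP//B3LYP-D3(BJ)/def2-SVP gives a barrier, counted from the separated molecules, that is 6.5 kcal/mol higher, in electronic energy in the gas phase.

With the shifts told, what are the barriers themselves? The barrier in electronic energy above the separated molecules in the gas phase, always with the saddle point and the minima on both sides as optimised at B3LYP-D3(BJ)/def2-SVP, comes to 14.1 kcal/mol at B3LYP-D3(BJ)/def2-SVP, 21.8 kcal/mol at B3LYP/def2-SVP, 17.7 kcal/mol at B3LYP-D3(BJ)/def2-TZVP, 19.5 kcal/mol at M06-2X/def2-TZVP, 17.5 kcal/mol at ωB97X-D/def2-SVP and 20.6 kcal/mol at ωB97X-D/def2-TZVP.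

What energy separates the two sides of the step? The calculation gives a -33.7 kcal/mol reaction energy at B3LYP-D3(BJ)/def2-SVP in the gas phase, in electronic energy, between the separate, relaxed molecules of the two sides, and beside it stands a -27.6 kcal/mol reaction energy at B3LYP/def2-SVP//B3LYP-D3(BJ)/def2-SVP in the gas phase, in electronic energy, between the separate, relaxed molecules of the two sides. Next come a -27.3 kcal/mol reaction energy at B3LYP-D3(BJ)/def2-TZVP//B3LYP-D3(BJ)/def2-SVP in the gas phase, in electronic energy, between the separate, relaxed molecules of the two sides and a -36.0 kcal/mol reaction energy at M06-2X/def2-TZVP//B3LYP-D3(BJ)/def2-SVP in the gas phase, in electronic energy, between the separate, relaxed molecules of the two sides. The remaining two are a -39.2 kcal/mol reaction energy at ωB97X-D/def2-SVP//B3LYP-D3(BJ)/def2-SVP in the gas phase, in electronic energy, between the separate, relaxed molecules of the two sides and a -33.4 kcal/mol reaction energy at ωB97X-D/def2-TZVP//B3LYP-D3(BJ)/def2-SVP in the gas phase, in electronic energy, between the separate, relaxed molecules of the two sides.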